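`CC(C)/[N:5]=[C:9](\C)[N-:6][N+:4]#[C:8]c1ccccc1F`

Which bonds have to be made and broken among C8, N4, N6, C9 and N5? Read them off the drawing: `CC(C)/[N:5]=[C:9](\C)[N-:6][N+:4]#[C:8]c1ccccc1F>>CC(C)[n:5]1[c:9](C)[n:6][n:4][c:8]1-c1ccccc1F`. The step drawn here, read from left to right, is a ring closure of an N-imidoyl nitrile imine to a 4H-1,2,4-triazole. You need one new bond, C8-N5, and no bond has to break outright. What stands at the two reacting atoms? C8 is triple-bonded to N4 and carries a phenyl ring with a fluorine on the ring carbon next to the point of attachment. N5 carries an isopropyl group and is double-bonded to C9. And what links these two atoms? C9 bears a methyl group and is joined by a single bond to N6, and N6 is joined to N4. Where are the charges? N6 carries the formal negative charge and N4 the formal positive charge, and the molecule as a whole is neutral. Now close the chain. C8-N5 forms, and you have a five-membered ring of N5, C9, N6, N4 and C8. What happens to the other bonds in the drawing? C9-N5 drops to a single bond, N6-C9 rises to a double bond, and C8-N4 goes from triple to double. In the product both formal charges are gone, and N5 has three single bonds: to the isopropyl group, to C9 and to C8. In this class one molecule passes through the saddle point; level, geometries and harmonic frequencies: B3LYP-D3(BJ)/def2-SVP, gas phase; both barriers count from the reactant at its lowest located minimum. Vibrations keep half a quantum each even at absolute zero: the zero-point energy; its change on the way to the saddle point goes into the barrier. This step's barrier is 4.6 kcal/mol in electronic energy and 4.2 kcal/mol with zero-point energy: a correction of -0.4 kcal/mol. Over 65 counted steps of the class: a median correction of -0.5 kcal/mol, -0.6 kcal/mol to -0.4 kcal/mol for four in five; this step's correction lies at the upper end of that range. Taking 0.5 kcal/mol off the electronic barrier of each of these steps gave the one with zero-point energy to within 0.1 kcal/mol in at least four cases in five: the margin to keep. Tried on this step: 4.6 kcal/mol with 0.5 kcal/mol taken off comes to 4.1 kcal/mol; the calculation gives 4.2 kcal/mol: 0.1 kcal/mol off, inside the margin.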